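I start with the drawing: `CC(=O)N[c:2]1o[cH:5][cH:8][cH:3]1.c1coc(C[CH:4]=[O:1])c1>>CC(=O)N[C@:2]12O[C@H:5]([CH:8]=[CH:3]1)[C@H:4](Cc1ccco1)[O:1]2`. On the left stands a furan ring, and C2 carries two things besides C3: the ring oxygen and the nitrogen of an acetylated amino group. C5 is the other ring carbon bonded to that oxygen, and it carries a hydrogen. C3 and C8 lie between them, each with its own hydrogen. The second molecule is an aldehyde. C4 is double-bonded to O1 and carries a hydrogen and a methylene group, and that methylene leads to a second furan ring, which stays as it is.

Now I compare the two sides. Two bonds form: C5-C4 and C2-O1. C4-O1 drops to a single bond. In the old ring, C5-C8 and C3-C2 drop to single bonds, while C8-C3 rises to a double bond. C2 ends up bonded to the ring oxygen, O1 and the nitrogen.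

The step drawn here, read from left to right, is a hetero-Diels-Alder reaction of a diene with a heterodienophile.

The saddle point and the minima on both sides were optimised at B3LYP-D3(BJ)/def2-SVP, in the gas phase. At the saddle point the reacting atoms form a ring of six atoms, and its shape is endo.

I have three open questions. How high is the barrier? Which sign does the reaction energy carry? How far do these numbers differ from level to level?

What follows is electronic energy at B3LYP-D3(BJ)/def2-SVP in the gas phase, with each barrier counted from the separated molecules, wherever nothing else is named.

I begin with the optimisation's own level. The calculation gives a barrier of 15.2 kcal/mol at B3LYP-D3(BJ)/def2-SVP in the gas phase, in electronic energy, above the separated molecules. For the step as a whole I write down a reaction energy of 1.5 kcal/mol at B3LYP-D3(BJ)/def2-SVP in the gas phase, in electronic energy, between the separate, relaxed molecules of the two sides.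

Every other level is a single point on those optimised structures, and I take them one at a time.

The first single point yields a barrier of 24.6 kcal/mol at B3LYP/6-31G(d)//B3LYP-D3(BJ)/def2-SVP in the gas phase, in electronic energy, above the separated molecules. Its counterpart for the whole step is a reaction energy of 6.9 kcal/mol at B3LYP/6-31G(d)//B3LYP-D3(BJ)/def2-SVP in the gas phase, in electronic energy, between the separate, relaxed molecules of the two sides. How far does that barrier stand from the starting value? In electronic energy in the gas phase, the change from B3LYP-D3(BJ)/def2-SVP to B3LYP/6-31G(d)//B3LYP-D3(BJ)/def2-SVP raises the barrier, counted from the separated molecules, by 9.4 kcal/mol.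

I move to the second single point, which comes out with a barrier of 19.4 kcal/mol at M06-2X/def2-TZVP//B3LYP-D3(BJ)/def2-SVP in the gas phase, in electronic energy, above the separated molecules. Now the sign again: here I find a reaction energy of -1.1 kcal/mol at M06-2X/def2-TZVP//B3LYP-D3(BJ)/def2-SVP in the gas phase, in electronic energy, between the separate, relaxed molecules of the two sides. And the shift? In electronic energy in the gas phase, the change from B3LYP-D3(BJ)/def2-SVP to M06-2X/def2-TZVP//B3LYP-D3(BJ)/def2-SVP raises the barrier, counted from the separated molecules, by 4.2 kcal/mol.

One single point remains. It delivers a barrier of 17.6 kcal/mol at ωB97X-D/6-311+G(d,p)//B3LYP-D3(BJ)/def2-SVP in the gas phase, in electronic energy, above the separated molecules. The whole step then stands at a reaction energy of -1.2 kcal/mol at ωB97X-D/6-311+G(d,p)//B3LYP-D3(BJ)/def2-SVP in the gas phase, in electronic energy, between the separate, relaxed molecules of the two sides. I close with the last shift: in electronic energy in the gas phase, the change from B3LYP-D3(BJ)/def2-SVP to ωB97X-D/6-311+G(d,p)//B3LYP-D3(BJ)/def2-SVP raises the barrier, counted from the separated molecules, by 2.4 kcal/mol.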